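`Cl[C:1]#[N+:4][N-:3]c1ccccc1.FC(F)(F)[N:6]=[CH2:7]`

The bonds change in a ring of five atoms, C1, N4, N3, C7 and N6, and the step as drawn is `Cl[C:1]#[N+:4][N-:3]c1ccccc1.FC(F)(F)[N:6]=[CH2:7]>>FC(F)(F)[N:6]1[C:1](Cl)=[N:4][N:3](c2ccccc2)[CH2:7]1`. As drawn, from left to right, this step is a 1,3-dipolar cycloaddition of a nitrile imine to an imine. Partner A is `Cl[C:1]#[N+:4][N-:3]c1ccccc1`, which bears C1, N3 and N4, and partner B is `[CH2:7]=[N:6]C(F)(F)F`, which bears N6 and C7.

Start with the drawing. Partner A carries chlorine on C1 and a phenyl ring on N3, with a formal plus charge on N4 and a formal minus charge on N3. In partner B the trifluoromethyl group stands on N6, and C7 is a methylene end. Two bonds form, C1-N6 and N3-C7, and none breaks. N6-C7 drops to a single bond. C1-N4 is drawn triple in partner A and double in the product. That leaves some plain questions. How close are the two partners at the saddle point? Does one new bond run ahead of the other? Which partner hands electrons to which, and what does it cost to bend each one into shape?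

Take the distances. The optimised transition state has lengths of 2.30 Å for C1-N6 and 2.29 Å for N3-C7 at the transition state. The path closes with a C1-N6 distance of 1.41 Å at the product end of the path and an N3-C7 distance of 1.46 Å.

How far along are these bonds? Here the bond orders are of Wiberg's kind, in the IAO basis and the charges are IAO charges, at B3LYP-D3(BJ)/def2-SVP. The saddle point shows a bond order of 0.19 for C1-N6 at the transition state and a bond order of 0.23 for N3-C7. The bonds already present in the ring stand at a bond order of 2.04 for C1-N4, a bond order of 1.68 for N6-C7 and a bond order of 1.38 for N4-N3. On average the two forming bonds stand at 19% of their change in bond order. This is an early transition state. Along the path N3-C7 and C1-N6 change together, and the path has a single stage.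

Now the direction of electron flow. In the orbitals, the gap from the HOMO of partner A to the LUMO of partner B at B3LYP-D3(BJ)/def2-SVP, 4.4 eV, is smaller than the gap from the HOMO of partner B to the LUMO of partner A at B3LYP-D3(BJ)/def2-SVP, 5.9 eV. The charges tell the same part of the story in their own terms: partner A has given up 0.10 e of charge at the transition state, and partner B has taken up 0.10 e of charge at the transition state.

Energies come next, and barriers are counted from the separated molecules; unless something else is named they are given in electronic energy, in the gas phase, at ωB97M-V/def2-TZVP//B3LYP-D3(BJ)/def2-SVP. For the bending, the calculation has it that the electronic distortion energy of partner A at B3LYP-D3(BJ)/def2-SVP in the gas phase, 8.5 kcal/mol, is larger than that of partner B, 3.1 kcal/mol. The two bent partners then meet with an electronic interaction energy of -15.0 kcal/mol between the two distorted partners at the transition state at B3LYP-D3(BJ)/def2-SVP in the gas phase.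

How high is the climb? From the separated molecules the calculation reaches a barrier of 0.1 kcal/mol in electronic energy above the separated molecules at ωB97M-V/def2-TZVP//B3LYP-D3(BJ)/def2-SVP in the gas phase. Counted from the complex, the figure is a barrier of 4.4 kcal/mol in electronic energy above the complex of the two partners at ωB97M-V/def2-TZVP//B3LYP-D3(BJ)/def2-SVP in the gas phase.

Where does the step end? The finished ring lies at a reaction energy of -67.5 kcal/mol in electronic energy between the separate, relaxed molecules of the two sides at ωB97M-V/def2-TZVP//B3LYP-D3(BJ)/def2-SVP in the gas phase.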